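Question: for the rearrangement `C[C:3]1(C)O[O:1][C:9](=O)[C:2]1=[CH2:5]>>C[C:3]1(C)O[O:1][C:2](=[C:9]=O)[CH2:5]1`, which bonds change, and what barrier does each of three levels of theory give for the same saddle point?

Answer. Two bonds have to be made and two have to be broken. C3-C5 forms and C2-O1 forms; C3-C2 breaks and C9-O1 breaks. The reactant `[CH2:5]=[C:2]1[C:9](=O)[O:1]O[C:3]1(C)C` is a five-membered ring that holds a peroxide unit, a carbonyl carbon C9, the carbon C2 with its methylene group C5 outside the ring, and the carbon C3 with two methyl groups. In the product `C[C:3]1(C)[CH2:5][C:2](=[C:9]=O)[O:1]O1` the ring again has five members, but C5 now stands inside it, between C3 and C2, while C9 has left it and hangs on C2. Along with this, C9-C2 rises to a double bond and C2-C5 drops to a single bond. C2 keeps both C5 and C9 as neighbours and exchanges C3 for O1.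

The saddle point and the minima on both sides of it were optimised at B3LYP-D3(BJ)/def2-SVP in the gas phase; the two other levels enter as single points on those structures. Two things are open. How high is the barrier of a step that rewrites four bonds of a small ring? And how far apart do the three levels put that number?

A word on conventions is needed here: what follows is electronic energy at B3LYP-D3(BJ)/def2-SVP in the gas phase wherever nothing else is named, with each barrier counted from the minimum at the reactant end of the path.

For the geometry's own level the climb from `C=C1C(=O)OOC1(C)C` to the saddle point comes out as an 87.1 kcal/mol barrier in electronic energy above the minimum at the reactant end of the path at B3LYP-D3(BJ)/def2-SVP in the gas phase. The calculation then finds an 87.8 kcal/mol barrier in electronic energy above the minimum at the reactant end of the path at B3LYP/def2-SVP//B3LYP-D3(BJ)/def2-SVP in the gas phase. The third level yields an 87.6 kcal/mol barrier in electronic energy above the minimum at the reactant end of the path at ωB97M-V/def2-TZVP//B3LYP-D3(BJ)/def2-SVP in the gas phase.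

What does the step cost from one minimum to the other? The product end of the path lies at a 29.5 kcal/mol reaction energy in electronic energy between the minima at the two ends of the path at B3LYP-D3(BJ)/def2-SVP in the gas phase. Next comes a 28.6 kcal/mol reaction energy in electronic energy between the minima at the two ends of the path at B3LYP/def2-SVP//B3LYP-D3(BJ)/def2-SVP in the gas phase. The third value is a 29.6 kcal/mol reaction energy in electronic energy between the minima at the two ends of the path at ωB97M-V/def2-TZVP//B3LYP-D3(BJ)/def2-SVP in the gas phase.

Now the shifts in the barrier, in the same order of levels. Set against B3LYP-D3(BJ)/def2-SVP, B3LYP/def2-SVP//B3LYP-D3(BJ)/def2-SVP moves the barrier, counted from the minimum at the reactant end of the path, by 0.8 kcal/mol, which counts as about the same, both in electronic energy in the gas phase. Set against B3LYP-D3(BJ)/def2-SVP, ωB97M-V/def2-TZVP//B3LYP-D3(BJ)/def2-SVP moves the barrier, counted from the minimum at the reactant end of the path, by 0.5 kcal/mol, which counts as about the same, both in electronic energy in the gas phase.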